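The bonds to be made and broken are read off the reaction as drawn, `CO[c:6]1o[cH:3][cH:5][cH:2]1.C/[CH:7]=[CH:9]\C#N>>CO[C@:6]12O[C@H:3]([CH:5]=[CH:2]1)[C@@H:9](C#N)[C@H:7]2C`. The step drawn here, read from left to right, is a Diels-Alder reaction. The diene `CO[c:6]1[cH:2][cH:5][cH:3]o1` is a furan: a five-membered ring in which the ring oxygen joins C6 and C3. C6 carries a methoxy group, while C3, C5 and C2 each carry one hydrogen. Written with localised bonds, the ring has C6-C2 and C5-C3 as its double bonds and C2-C5 as the single bond between them. The partner `C/[CH:7]=[CH:9]\C#N` is an alkene with a methyl group on C7 and a cyano group on C9, each of these carbons also bearing one hydrogen, and the methyl and cyano groups are drawn cis across C7-C9. C6-C7 forms between the methoxy-bearing carbon of the ring and the methyl-bearing carbon of the alkene, and C3-C9 forms between the other carbon attached to the ring oxygen and the cyano-bearing carbon. No bond breaks outright. C6-C2 drops to a single bond, C5-C3 drops to a single bond, C7-C9 drops to a single bond, and C2-C5 rises to a double bond. At the saddle point the reacting atoms form a ring of six atoms, and the transition state is exo. The product `CO[C@@:6]12[CH:2]=[CH:5][C@@H:3](O1)[C@@H:9](C#N)[C@H:7]2C` holds a new six-membered carbocycle, bridged by the oxygen between C6 and C3. C6 keeps its methoxy group and C3 its hydrogen, and the methyl group on C7 and the cyano group on C9 now stand on saturated carbons. On geometries from B3LYP-D3(BJ)/def2-SVP throughout: electronic energies in the gas phase, with barriers from the separated molecules. At B3LYP-D3(BJ)/def2-SVP this step's barrier is 19.6 kcal/mol, at B3LYP-D3(BJ)/def2-TZVP 23.8 kcal/mol: a move by +4.2 kcal/mol. The class's own record, 3,831 steps computed alike: a median move of +4.1 kcal/mol, eight of ten from +3.3 kcal/mol to +5.1 kcal/mol: this step lies inside that span. A next step of this class computed alike: its barrier at B3LYP-D3(BJ)/def2-SVP plus the class's median, give or take 1.0 kcal/mol, is what to expect at B3LYP-D3(BJ)/def2-TZVP: it held in eight of ten or more of these steps. This step's own sum, 23.7 kcal/mol, misses its barrier at B3LYP-D3(BJ)/def2-TZVP by 0.1 kcal/mol: within the allowance.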